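`c1ccc([N-:9][N+:6]#[CH:8])cc1.C[Se][CH:7]=[CH2:2]>>C[Se][C@H:7]1[CH:8]=[N:6][N:9](c2ccccc2)[CH2:2]1`

`c1ccc([N-:9][N+:6]#[CH:8])cc1.C[CH:7]=[CH2:2]>>C[C@H:7]1[CH:8]=[N:6][N:9](c2ccccc2)[CH2:2]1`

As drawn, from left to right, either reaction is a 1,3-dipolar cycloaddition of a nitrile imine to an alkene.

Both the methylseleno member and the methyl member start from one nitrile imine. In it, C8 carries one hydrogen and is drawn with a triple bond to N6, which bears a formal positive charge. N6 is joined to N9, which bears a formal negative charge and the phenyl ring. The partner in each member is an alkene with a double bond between C7 and C2, where C2 is a methylene end and C7 carries one hydrogen and one further group. Two bonds form in both reactions: C8-C7 and N9-C2. No bond breaks as drawn. C8-N6 drops to a double bond, and C7-C2 drops to a single bond. The one group that differs stands on C7: a methylseleno group, attached through selenium, in the methylseleno member, and a methyl group in the methyl member. This group sits directly on an atom that forms a new bond, C8-C7. Each product is a neutral five-membered ring of C7, C8, N6, N9 and C2 that keeps the phenyl ring on N9 and the changed group on C7, now a stereocentre.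

Both levels use one set of geometries, optimised at B3LYP-D3(BJ)/def2-SVP; the kind of energy and the medium stay the same throughout: electronic energy, in the gas phase; no lower barrier is named where the two lie within 1.0 kcal/mol; the two barriers have the same kind of zero: the separated molecules.

At B3LYP/def2-SVP one finds a barrier of 13.2 kcal/mol for the methylseleno member and of 10.9 kcal/mol for the methyl member, a gap of 2.3 kcal/mol with the methyl member as the lower.

The barriers at B3LYP-D3(BJ)/def2-SVP are 4.1 kcal/mol for the methylseleno member and 4.6 kcal/mol for the methyl member; the gap, 0.5 kcal/mol, is too close to call.

Set against B3LYP/def2-SVP, B3LYP-D3(BJ)/def2-SVP moves the methylseleno member's barrier by -9.1 kcal/mol and the methyl member's by -6.3 kcal/mol; the gap between the two, counted as the methyl member's barrier less the methylseleno member's, changes from -2.3 kcal/mol to +0.5 kcal/mol, by 2.8 kcal/mol.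

With 51 pairs of 66 reactions of this class counted, 7.3 kcal/mol is the median size of a barrier's move and 0.4 kcal/mol that of a gap's; eight of ten gaps move by 0.9 kcal/mol or less; of the 36 pairs with a called gap at B3LYP/def2-SVP the order is the same at B3LYP-D3(BJ)/def2-SVP for 31, the other way round for none and too close to call for 5; this pair is among those counted.

When a further pair of the class is taken up, the gap at B3LYP-D3(BJ)/def2-SVP is usually found within 0.9 kcal/mol of the gap at B3LYP/def2-SVP; a single barrier is another matter: its median move, 7.3 kcal/mol, is at least twice the gap's, 0.4 kcal/mol; what is counted is what the change of level does to a pair's gap, not the error of either level.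

This pair's own move of the gap, 2.8 kcal/mol, lies beyond the 0.9 kcal/mol that covers eight cases of ten; the pair's order, called at B3LYP/def2-SVP, comes too close to call at B3LYP-D3(BJ)/def2-SVP.

How often such an estimate holds was counted on some computed cases of the class; for further cases it may hold less often.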